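`O=C[C@@]1(Br)C[C@H:3]2[C:7](=O)[O:6][C@@H:4]1[CH:8]=[CH:1]2`

An ester bridge spans C3 and C4 in `O=C[C@@]1(Br)C[C@H:3]2[C:7](=O)[O:6][C@@H:4]1[CH:8]=[CH:1]2>>O=[C:7]=[O:6].O=C[C@@]1(Br)C[CH:3]=[CH:1][CH:8]=[CH:4]1`: C7 is a carbonyl carbon bonded to C3 and O6, and O6 is bonded to C4. C4 stands next to the ring carbon that carries the bromine and the aldehyde group, while C3 stands next to a methylene. C1 and C8 share the ring double bond. As drawn, from left to right, this step is a retro-Diels-Alder loss of carbon dioxide from the bicyclic adduct of a 2-pyrone and an alkene.

Which bonds must change? As drawn, C3-C7 breaks and C4-O6 breaks, and O6-C7 rises to a double bond, so the bridge leaves as carbon dioxide. C3-C1 rises to a double bond, C8-C4 rises to a double bond, and C1-C8 drops to a single bond. The six-membered ring keeps its bromine and aldehyde group on one carbon and now holds a conjugated diene.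

What should the step cost? The forecaster reasoned that the barrier would be set by the cost of partly breaking two sigma bonds. It reasoned that the formation of carbon dioxide would repay that cost. The forecaster reasoned that the step should run downhill because the new diene would gain conjugation.

How high does the climb go? Unless the sentence names something else, read every energy as electronic energy at ωB97M-V/def2-TZVP on geometries from B3LYP-D3(BJ)/def2-SVP in the gas phase and every barrier as measured from the reactant at its lowest located minimum. The calculation gives a barrier of 38.5 kcal/mol above the reactant at its lowest located minimum, in electronic energy at ωB97M-V/def2-TZVP//B3LYP-D3(BJ)/def2-SVP in the gas phase. The blind forecast of 31.0 kcal/mol for the barrier in electronic energy above the reactant at its lowest located minimum at ωB97M-V/def2-TZVP//B3LYP-D3(BJ)/def2-SVP in the gas phase turned out 7.5 kcal/mol too low.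

Is there another place to start the count? The minimum at the reactant end of the path offers one, and from it the saddle point stands at a barrier of 38.5 kcal/mol above the minimum at the reactant end of the path, in electronic energy at ωB97M-V/def2-TZVP//B3LYP-D3(BJ)/def2-SVP in the gas phase.

What do other levels make of these structures? Keeping the structures of the saddle point and of the minima on both sides as B3LYP-D3(BJ)/def2-SVP gave them, the barrier in electronic energy above the reactant at its lowest located minimum in the gas phase is 30.5 kcal/mol at B3LYP-D3(BJ)/def2-SVP, 40.8 kcal/mol at M06-2X/6-31G(d), 39.1 kcal/mol at M06-2X/def2-TZVP, 34.5 kcal/mol at PBE0-D3(BJ)/def2-TZVP and 38.5 kcal/mol at ωB97M-V/def2-TZVP.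

How far do they stand from the level that made the geometries? With B3LYP-D3(BJ)/def2-SVP as the reference, M06-2X/6-31G(d)//B3LYP-D3(BJ)/def2-SVP gives a barrier, counted from the reactant at its lowest located minimum, that is 10.3 kcal/mol higher, in electronic energy in the gas phase; with B3LYP-D3(BJ)/def2-SVP as the reference, M06-2X/def2-TZVP//B3LYP-D3(BJ)/def2-SVP gives a barrier, counted from the reactant at its lowest located minimum, that is 8.6 kcal/mol higher, in electronic energy in the gas phase. With B3LYP-D3(BJ)/def2-SVP as the reference, PBE0-D3(BJ)/def2-TZVP//B3LYP-D3(BJ)/def2-SVP gives a barrier, counted from the reactant at its lowest located minimum, that is 4.0 kcal/mol higher, in electronic energy in the gas phase.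

What does a surrounding medium do? Going from the gas phase to a conductor-like polarizable continuum model of acetonitrile at B3LYP-D3(BJ)/def2-SVP, in electronic energy, lowers the barrier, counted from the reactant at its lowest located minimum, by 2.6 kcal/mol, and going from the gas phase to the SMD (solvation model based on density) continuum model of acetonitrile at B3LYP-D3(BJ)/def2-SVP, in electronic energy, lowers the barrier, counted from the reactant at its lowest located minimum, by 2.6 kcal/mol. The second solvent comes with its own pair of models. Going from the gas phase to a conductor-like polarizable continuum model of toluene at B3LYP-D3(BJ)/def2-SVP, in electronic energy, lowers the barrier, counted from the reactant at its lowest located minimum, by 1.3 kcal/mol, and going from the gas phase to the SMD (solvation model based on density) continuum model of toluene at B3LYP-D3(BJ)/def2-SVP, in electronic energy, lowers the barrier, counted from the reactant at its lowest located minimum, by 1.3 kcal/mol.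

Where does the step lead? The step ends with a reaction energy that comes to -8.5 kcal/mol between the minima at the two ends of the path, in electronic energy at ωB97M-V/def2-TZVP//B3LYP-D3(BJ)/def2-SVP in the gas phase. The path also has a reaction energy that comes to -13.5 kcal/mol between the minima at the two ends of the path, in electronic energy at B3LYP-D3(BJ)/def2-SVP in the gas phase. Once the products part, the step shows a reaction energy that comes to -5.3 kcal/mol between the separate, relaxed molecules of the two sides, in electronic energy at ωB97M-V/def2-TZVP//B3LYP-D3(BJ)/def2-SVP in the gas phase. The blind forecast of -16.0 kcal/mol for the reaction energy in electronic energy between the separate, relaxed molecules of the two sides at ωB97M-V/def2-TZVP//B3LYP-D3(BJ)/def2-SVP in the gas phase turned out 10.7 kcal/mol too low.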